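`Fc1c(F)c(F)c([N:8]=[N+:3]=[N-:4])c(F)c1F.C/[CH:9]=[CH:6]\C=O`

The azide chain N8, N3, N4 is attached through N8 to a pentafluorophenyl ring, and N4 is its free terminal nitrogen. In the alkene, C6 carries an aldehyde group and C9 carries a methyl group; as drawn, these two groups stand on the same side of the double bond, and each alkene carbon keeps one hydrogen. The reaction as drawn is `Fc1c(F)c(F)c([N:8]=[N+:3]=[N-:4])c(F)c1F.C/[CH:9]=[CH:6]\C=O>>C[C@H:9]1[N:4]=[N:3][N:8](c2c(F)c(F)c(F)c(F)c2F)[C@H:6]1C=O`. The step drawn here, read from left to right, is a 1,3-dipolar cycloaddition of an azide to an alkene.

Reading the product against the reactants, N8 is now bonded to C6, the carbon with the aldehyde group, and N4 is bonded to C9, the carbon with the methyl group. N8-C6 and N4-C9 are the two new bonds, and they close a five-membered ring of C6, C9, N4, N3 and N8. C6-C9 drops to a single bond, and N8-N3 drops to a single bond. The formal charges of the azide chain are gone in the product, and the pentafluorophenyl ring stays on N8.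

The saddle point and the minima on both sides were optimised at B3LYP-D3(BJ)/def2-SVP in the gas phase; every other level named here is a single point on those geometries. At the saddle point the reacting atoms form a ring of five atoms, and the carbonyl group on C6 is s-trans, its oxygen on the side of its bond to C6 away from the double bond C6-C9. What does each level do to the barrier of this step, set against the level of the geometries? How high is the barrier at each of them? And what does the reaction energy come to?

For the energies that now enter, unless something else is named, barriers are counted from the separated molecules and given in electronic energy, in the gas phase, at B3LYP-D3(BJ)/def2-SVP. The first shift belongs to the level of the geometries itself: at B3LYP-D3(BJ)/def2-SVP, in electronic energy, the D3(BJ) dispersion term lowers the barrier, counted from the separated molecules, by 8.8 kcal/mol. A change of basis set, together with removal of the dispersion term, comes next: set against B3LYP-D3(BJ)/def2-SVP, B3LYP/6-31G(d)//B3LYP-D3(BJ)/def2-SVP raises the barrier, counted from the separated molecules, by 7.0 kcal/mol; both barriers are in electronic energy in the gas phase. A change of functional and basis set then brings this shift: set against B3LYP-D3(BJ)/def2-SVP, M06-2X/def2-TZVP//B3LYP-D3(BJ)/def2-SVP raises the barrier, counted from the separated molecules, by 7.7 kcal/mol; both barriers are in electronic energy in the gas phase. The next single point gives this one: set against B3LYP-D3(BJ)/def2-SVP, ωB97M-V/def2-TZVP//B3LYP-D3(BJ)/def2-SVP raises the barrier, counted from the separated molecules, by 5.2 kcal/mol; both barriers are in electronic energy in the gas phase. The final single point completes the sequence: set against B3LYP-D3(BJ)/def2-SVP, ωB97X-D/def2-SVP//B3LYP-D3(BJ)/def2-SVP raises the barrier, counted from the separated molecules, by 4.3 kcal/mol; both barriers are in electronic energy in the gas phase.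

Now the barriers themselves, in the same sequence of levels. The calculation gives a barrier of 11.6 kcal/mol above the separated molecules, in electronic energy at B3LYP-D3(BJ)/def2-SVP in the gas phase. Next comes a barrier of 20.4 kcal/mol above the separated molecules, in electronic energy at B3LYP/def2-SVP//B3LYP-D3(BJ)/def2-SVP in the gas phase. The sequence continues with a barrier of 18.6 kcal/mol above the separated molecules, in electronic energy at B3LYP/6-31G(d)//B3LYP-D3(BJ)/def2-SVP in the gas phase. Then stands a barrier of 19.3 kcal/mol above the separated molecules, in electronic energy at M06-2X/def2-TZVP//B3LYP-D3(BJ)/def2-SVP in the gas phase. A further single point returns a barrier of 16.8 kcal/mol above the separated molecules, in electronic energy at ωB97M-V/def2-TZVP//B3LYP-D3(BJ)/def2-SVP in the gas phase. The final single point returns a barrier of 15.9 kcal/mol above the separated molecules, in electronic energy at ωB97X-D/def2-SVP//B3LYP-D3(BJ)/def2-SVP in the gas phase.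

Now the reaction energies, again in this sequence. For the whole step, the computed value is a reaction energy that comes to -23.1 kcal/mol between the separate, relaxed molecules of the two sides, in electronic energy at B3LYP-D3(BJ)/def2-SVP in the gas phase. Next comes a reaction energy that comes to -14.7 kcal/mol between the separate, relaxed molecules of the two sides, in electronic energy at B3LYP/def2-SVP//B3LYP-D3(BJ)/def2-SVP in the gas phase. The sequence continues with a reaction energy that comes to -16.3 kcal/mol between the separate, relaxed molecules of the two sides, in electronic energy at B3LYP/6-31G(d)//B3LYP-D3(BJ)/def2-SVP in the gas phase. Then stands a reaction energy that comes to -24.6 kcal/mol between the separate, relaxed molecules of the two sides, in electronic energy at M06-2X/def2-TZVP//B3LYP-D3(BJ)/def2-SVP in the gas phase. A further single point returns a reaction energy that comes to -28.2 kcal/mol between the separate, relaxed molecules of the two sides, in electronic energy at ωB97M-V/def2-TZVP//B3LYP-D3(BJ)/def2-SVP in the gas phase. The final single point returns a reaction energy that comes to -30.2 kcal/mol between the separate, relaxed molecules of the two sides, in electronic energy at ωB97X-D/def2-SVP//B3LYP-D3(BJ)/def2-SVP in the gas phase.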